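For `F/[CH:3]=[C:6](Cl)/[CH:1]=[CH:7]\[CH:8]=[CH:10]/[CH3:11]>>F[CH2:3]/[C:6](Cl)=[CH:1]\[CH:7]=[CH:8]/[CH:10]=[CH2:11]`, the bond H11-C3 has to be made and the bond H11-C11 has to be broken, and the hydrogen H11 passes from one end of an open carbon chain to the other. The reactant is a triene of seven chain carbons, in the sequence C3, C6, C1, C7, C8, C10, C11. One end of the chain, C11, is a methyl carbon that carries H11 and is joined to C10, which bears a single hydrogen. The other end, C3, is a doubly bonded carbon that bears a fluorine and one hydrogen, and its neighbour C6 bears a chlorine. In the product the double bonds stand shifted along the chain: C6-C3, C7-C1 and C10-C8 each drop to a single bond, while C1-C6, C8-C7 and C11-C10 each rise to a double bond. C3 now bears the fluorine and two hydrogens, one of them the former H11, and C11 is a methylene end.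

A card (the numbers of one class's reactions, counted together) of this reaction's class rests on 47 reactions that we have computed ourselves; each is, as drawn, a [1,7]-sigmatropic hydrogen shift; they all start from a hepta-1,3,5-triene with one group, at position 3, or a hepta-1,3,5-triene with two groups, at positions 1 and 2, or 2 and 7, and bear the hydrogen that shifts on carbon 7 of that chain; where a reaction has more than one path, the card counts the one that forms the new double bonds in the (E) and (Z) forms. The level is ωB97M-V/def2-TZVP//B3LYP-D3(BJ)/def2-SVP in the gas phase, the energies are electronic, and a barrier counts from the minimum at the reactant end of the path. The barriers on the card centre on a median of 23.9 kcal/mol and, for eight of ten, stay between 23.0 kcal/mol and 27.1 kcal/mol. On its own members, one left out at a time, the card's estimate errs by 1.3 kcal/mol on the mean and stays within two kcal/mol for 70% of them. The other members' median gives this reaction 23.8 kcal/mol. Computed for this reaction itself, the barrier is 27.3 kcal/mol. This barrier lies over the upper end of the span in which eight of ten of the card's barriers lie. The estimate is 3.5 kcal/mol too low; this miss is larger than the card's mean error, 1.3 kcal/mol. At the saddle point, the card has H11-C3 between 1.35 Å and 1.39 Å in eight of ten reactions and estimates 1.37 Å; calculated: 1.36 Å; the card has H11-C11 between 1.36 Å and 1.39 Å in eight of ten reactions and estimates 1.37 Å; calculated: 1.37 Å.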